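What do people mean when they quote the barrier of a step like this one, and is there one number for it?

Look at the structures first: `Clc1ccc(/[CH:3]=[S+:8]/[O-:6])cc1.CS[C:9]#[C:2]C>>CS[C:9]1=[C:2](C)[O:6][S:8][C@@H:3]1c1ccc(Cl)cc1`. On the left, C3 carries a hydrogen and a chlorine-bearing phenyl ring. It is double-bonded to S8, which bears the formal plus charge, and S8 is joined to O6, which bears the formal minus charge. In the alkyne, C9 carries a methylthio group and C2 carries a methyl group. On the right, C3-C9 and O6-C2 are new bonds, and O6, S8, C3, C9 and C2 make up a ring of five atoms. C3-S8 drops to a single bond, and C9-C2 is drawn as a double bond.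

The step drawn here, read from left to right, is a 1,3-dipolar cycloaddition of a sulfine (a thiocarbonyl oxide) to an alkyne.

Two questions are open. How high does the saddle point of this step stand above the two molecules? And how far does that figure move when we change what we count?

Unless something else is named, an energy here is an electronic energy at ωB97M-V/def2-TZVP on geometries from B3LYP-D3(BJ)/def2-SVP in the gas phase, and a barrier is counted from the separated molecules. On that convention, the calculation arrives at a barrier in electronic energy above the separated molecules at ωB97M-V/def2-TZVP//B3LYP-D3(BJ)/def2-SVP in the gas phase that comes to 16.4 kcal/mol.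

Now change the kind of energy, one term at a time. Zero-point energy comes next, with a barrier in electronic energy with zero-point energy above the separated molecules at ωB97M-V/def2-TZVP//B3LYP-D3(BJ)/def2-SVP in the gas phase that comes to 17.5 kcal/mol. Enthalpy gives a barrier in enthalpy above the separated molecules at ωB97M-V/def2-TZVP//B3LYP-D3(BJ)/def2-SVP in the gas phase that comes to 16.9 kcal/mol. Free energy is the next stop, and there the step has a barrier in free energy (harmonic, 1 atm) above the separated molecules at ωB97M-V/def2-TZVP//B3LYP-D3(BJ)/def2-SVP in the gas phase that comes to 31.5 kcal/mol.

The soft vibrations can be handled in another way. The treatment of low modes after Grimme gives each vibration an entropy between that of a harmonic oscillator and that of a free rotor, the softer the vibration the closer to the rotor, while zero-point energy and enthalpy stay harmonic. With that treatment, the step has a barrier in free energy (low modes after Grimme, 1 atm) above the separated molecules at ωB97M-V/def2-TZVP//B3LYP-D3(BJ)/def2-SVP in the gas phase that comes to 31.9 kcal/mol. A change of standard state leaves us with a barrier in free energy (low modes after Grimme, 1 M) above the separated molecules at ωB97M-V/def2-TZVP//B3LYP-D3(BJ)/def2-SVP in the gas phase that comes to 30.0 kcal/mol. Its harmonic counterpart is a barrier in free energy (harmonic, 1 M) above the separated molecules at ωB97M-V/def2-TZVP//B3LYP-D3(BJ)/def2-SVP in the gas phase that comes to 29.6 kcal/mol.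

Next, keep the geometries and change the method. The barrier in electronic energy above the separated molecules in the gas phase, always with the saddle point and the minima on both sides as optimised at B3LYP-D3(BJ)/def2-SVP, comes to 7.0 kcal/mol at B3LYP-D3(BJ)/def2-SVP, 17.9 kcal/mol at M06-2X/def2-TZVP, 13.9 kcal/mol at PBE0-D3(BJ)/def2-TZVP, 12.5 kcal/mol at ωB97X-D/def2-SVP and 16.4 kcal/mol at ωB97M-V/def2-TZVP. Each method also has its offset from the one that made the geometries. Set against B3LYP-D3(BJ)/def2-SVP, M06-2X/def2-TZVP//B3LYP-D3(BJ)/def2-SVP raises the barrier, counted from the separated molecules, by 10.9 kcal/mol, both in electronic energy in the gas phase. In the same way, set against B3LYP-D3(BJ)/def2-SVP, PBE0-D3(BJ)/def2-TZVP//B3LYP-D3(BJ)/def2-SVP raises the barrier, counted from the separated molecules, by 6.9 kcal/mol, both in electronic energy in the gas phase. Likewise, set against B3LYP-D3(BJ)/def2-SVP, ωB97X-D/def2-SVP//B3LYP-D3(BJ)/def2-SVP raises the barrier, counted from the separated molecules, by 5.5 kcal/mol, both in electronic energy in the gas phase.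

Last, the surroundings enter as a continuum. For the first solvent, going from the gas phase to a conductor-like polarizable continuum model of acetonitrile at B3LYP-D3(BJ)/def2-SVP, in electronic energy, raises the barrier, counted from the separated molecules, by 3.4 kcal/mol. Its second model gives a further figure: going from the gas phase to the SMD (solvation model based on density) continuum model of acetonitrile at B3LYP-D3(BJ)/def2-SVP, in electronic energy, raises the barrier, counted from the separated molecules, by 3.1 kcal/mol. For the other solvent, going from the gas phase to a conductor-like polarizable continuum model of toluene at B3LYP-D3(BJ)/def2-SVP, in electronic energy, raises the barrier, counted from the separated molecules, by 1.8 kcal/mol. Its second model completes the set: going from the gas phase to the SMD (solvation model based on density) continuum model of toluene at B3LYP-D3(BJ)/def2-SVP, in electronic energy, raises the barrier, counted from the separated molecules, by 2.0 kcal/mol.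

Where does the step lead?

The calculation records a -54.1 kcal/mol reaction energy in electronic energy between the minima at the two ends of the path at B3LYP-D3(BJ)/def2-SVP in the gas phase.

The step has a -48.0 kcal/mol reaction energy in electronic energy between the minima at the two ends of the path at ωB97M-V/def2-TZVP//B3LYP-D3(BJ)/def2-SVP in the gas phase.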